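Which bonds have to be made and broken, and between which labelled atoms, in `[H]/N=[CH:8]/[N:9](O)/[C:5](N)=[N:7]/C>>[H]/N=[CH:8]/[N:7](C)/[C:5](N)=[N:9]/O`? This step is classed by the bonds that change in it: a carbon-nitrogen bond forms, a carbon-nitrogen bond breaks, a carbon-nitrogen single bond becomes a double bond and a carbon-nitrogen double bond becomes a single bond; the other members are steps that start from one molecule, taken from a public data set and computed anew, that share this pattern. In the steps of one class the same bonds change and the same ones share an atom; the members have at most 9 non-hydrogen atoms.

Read the reactant with me from one end of the chain, and you meet C8, a carbon that carries one hydrogen and a double bond to a nitrogen, which in turn bears a hydrogen of its own. A single bond joins C8 to N9. What does N9 carry? A hydroxyl group, and a single bond to C5. C5 bears an amino group and a double bond to N7, and N7 carries a methyl group. No atom in this molecule has a formal charge.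

Now, what has to change? The bond to make is N7-C8, and the bond to break is C8-N9. C8 thus changes its partner from N9 to N7. And what happens between those two nitrogens and C5? In the same step, C5-N9 rises to a double bond and N7-C5 drops to a single bond. What is new in the product? N7 now bears the methyl group and single bonds to C5 and C8, while N9 bears the hydroxyl group and a double bond to C5. At the saddle point, you find the four reacting atoms C5, N7, C8 and N9 in a ring of four atoms.

Measured from the minimum at the reactant end of the path, the two barriers share one level, B3LYP-D3(BJ)/def2-SVP, which also gave geometries and harmonic frequencies; the gas counts as ideal, 1 atm, 298.15 K; in this class one molecule passes through the saddle point. A free energy of activation holds more than the electronic barrier: the changes in zero-point energy and thermal enthalpy, and the entropy change times minus the temperature. This step has an electronic barrier of 34.7 kcal/mol; in free energy it stands at 35.4 kcal/mol: a correction of +0.7 kcal/mol. 76 steps of the class are counted: their median correction is -1.8 kcal/mol, and four of five run from -3.2 kcal/mol to -0.7 kcal/mol; this step's correction lies over that range. An estimate for a further step of the class: its electronic barrier with 1.8 kcal/mol taken off, give or take 1.4 kcal/mol; at least four counted steps in five bear that out. Checked on this step itself: 32.9 kcal/mol from the rule, 35.4 kcal/mol from the calculation, a distance of 2.5 kcal/mol, outside the margin.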